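`C=[CH:4][N:8](C)[C:6](O)=[O:3]`

Question: how high is the barrier for the shift of the vinyl carbon C4 from N8 to O3 in `C=[CH:4][N:8](C)[C:6](=[O:3])O`, and what does each level of theory give for it?

The bonds change within the four atoms C4, N8, C6 and O3, and at the saddle point these reacting atoms form a ring of four atoms. In the reactant `C=[CH:4][N:8](C)[C:6](O)=[O:3]`, N8 carries the vinyl carbon C4, a methyl group and the carboxyl carbon C6. C6 in turn holds a hydroxyl group and the doubly bonded O3. In the product `C=[CH:4][O:3]/[C:6](O)=[N:8]/C`, C4 sits on O3. The drawn structures therefore ask for this: C4-O3 forms, N8-C4 breaks, N8-C6 rises to a double bond, and C6-O3 drops to a single bond. The methyl group stays on N8, the hydroxyl group stays on C6, and the vinyl double bond is drawn the same on both sides.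

The whole step is `C=[CH:4][N:8](C)[C:6](O)=[O:3]>>C=[CH:4][O:3]/[C:6](O)=[N:8]/C`. Two questions are open. How high is the climb to the saddle point? By how much does the number differ when the energies are taken at another level?

An energy needs its convention, and here barriers are counted from the minimum at the reactant end of the path; unless something else is named they are given in electronic energy, in the gas phase, at B3LYP-D3(BJ)/def2-SVP. For the saddle point of this vinyl shift the calculation finds a barrier of 71.2 kcal/mol in electronic energy above the minimum at the reactant end of the path at B3LYP-D3(BJ)/def2-SVP in the gas phase. Across the step, the product end of the path stands against the reactant end with a reaction energy in electronic energy between the minima at the two ends of the path at B3LYP-D3(BJ)/def2-SVP in the gas phase that comes to 26.0 kcal/mol.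

Next comes the level named without the dispersion term. The single points yield a barrier of 70.2 kcal/mol in electronic energy above the minimum at the reactant end of the path at B3LYP/def2-SVP//B3LYP-D3(BJ)/def2-SVP in the gas phase. Against the geometry's own level, in electronic energy in the gas phase, the change from B3LYP-D3(BJ)/def2-SVP to B3LYP/def2-SVP//B3LYP-D3(BJ)/def2-SVP lowers the barrier, counted from the minimum at the reactant end of the path, by 1.1 kcal/mol. For the two ends of the path, the same single points return a reaction energy in electronic energy between the minima at the two ends of the path at B3LYP/def2-SVP//B3LYP-D3(BJ)/def2-SVP in the gas phase that comes to 24.5 kcal/mol.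

The remaining level has another name in both of its parts. Its single points come out with a barrier of 71.8 kcal/mol in electronic energy above the minimum at the reactant end of the path at M06-2X/def2-TZVP//B3LYP-D3(BJ)/def2-SVP in the gas phase. The ends of the path are separated by a reaction energy in electronic energy between the minima at the two ends of the path at M06-2X/def2-TZVP//B3LYP-D3(BJ)/def2-SVP in the gas phase that comes to 23.3 kcal/mol. As for the shift of the barrier, in electronic energy in the gas phase, the change from B3LYP-D3(BJ)/def2-SVP to M06-2X/def2-TZVP//B3LYP-D3(BJ)/def2-SVP moves the barrier, counted from the minimum at the reactant end of the path, by 0.5 kcal/mol, which counts as about the same.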